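`[N-:8]=[N+:7]=[O:4].C[C:3]#[C:6]c1ccccc1Cl`

What has to happen for O4-C6 and N8-C3 to form in `[N-:8]=[N+:7]=[O:4].C[C:3]#[C:6]c1ccccc1Cl>>C[c:3]1[n:8][n:7][o:4][c:6]1-c1ccccc1Cl`, and how far does the barrier of this step depend on how it is calculated?

The step drawn here, read from left to right, is a 1,3-dipolar cycloaddition of nitrous oxide to an alkyne.

The two bonds to make are O4-C6 and N8-C3, and no bond is drawn as breaking. The first molecule, `[N-:8]=[N+:7]=[O:4]`, is a chain of three atoms. N7 stands in the middle with a formal positive charge and a double bond to each neighbour, N8 is one end with a formal negative charge, and O4 is the other end. The second molecule, `C[C:3]#[C:6]c1ccccc1Cl`, is an alkyne whose triple bond joins C3 and C6. C3 carries a methyl group. C6 carries a phenyl ring with a chlorine on the ring carbon next to the one attached to C6. At the saddle point, C3, C6, O4, N7 and N8 form a ring of five atoms. The product, `C[c:3]1[n:8][n:7][o:4][c:6]1-c1ccccc1Cl`, is a five-membered ring with no formal charges, in which C3 bears the methyl group and N8, and C6 bears the chlorophenyl ring and O4.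

Gas phase, electronic energies, barriers from the separated molecules; the geometries come from B3LYP-D3(BJ)/def2-SVP. 24.5 kcal/mol at B3LYP-D3(BJ)/def2-SVP, 27.5 kcal/mol at B3LYP-D3(BJ)/def2-TZVP: this step's barrier moves by +3.0 kcal/mol between the two. The moves of 119 steps computed alike in its class have the median +3.2 kcal/mol; eight of ten moves range from +2.9 kcal/mol to +3.5 kcal/mol: this step lies inside that span. The class's median added to the barrier at B3LYP-D3(BJ)/def2-SVP estimates the barrier at B3LYP-D3(BJ)/def2-TZVP for a next step computed alike, 0.3 kcal/mol being the allowance: it held in eight of ten or more of these steps. If nothing is added, this step's barrier at B3LYP-D3(BJ)/def2-SVP is 3.0 kcal/mol off the one at B3LYP-D3(BJ)/def2-TZVP; counting the median in, the sum is 27.7 kcal/mol, the distance 0.2 kcal/mol: within the allowance. This step is itself among the 119 steps counted.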